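Question: for the step `Br[C:4]([CH:7]=[CH2:6])=[CH2:8].COC(OC)/[CH:5]=[N:9]/C>>COC(OC)[C@H:5]1[CH2:6][CH:7]=[C:4](Br)[CH2:8][N:9]1C`, what does each of the three levels of theory make of the barrier, and what does each make of the reaction energy?

Answer: C6-C5 and C8-N9 have to form. C6 and C8 are the two ends of the diene `[CH2:6]=[CH:7][C:4](=[CH2:8])Br`, and C5 and N9 are the two atoms of the carbon-nitrogen double bond of the heterodienophile `C/[N:9]=[CH:5]/C(OC)OC`. C5-N9, C6-C7 and C4-C8 each drop to a single bond, and C7-C4 rises to a double bond. Bromine stays on C4, the dimethoxymethyl group on C5 and the methyl group on N9, and the new ring of `COC(OC)[C@H:5]1[CH2:6][CH:7]=[C:4](Br)[CH2:8][N:9]1C` holds six atoms: C5, C6, C7, C4, C8 and N9. The step drawn here, read from left to right, is a hetero-Diels-Alder reaction of a diene with a heterodienophile.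

The saddle point and the minima on both sides were optimised at B3LYP-D3(BJ)/def2-SVP in the gas phase. At the saddle point the reacting atoms form a ring of six atoms, and the shape is exo, with the dimethoxymethyl group as the reference group. M06-2X/def2-TZVP and PBE0-D3(BJ)/def2-TZVP enter as single points on those structures.

Two questions stay open. What does going to each of these two levels do to the barrier, and how high is the barrier at each? Unless the sentence names something else, read every energy as electronic energy at B3LYP-D3(BJ)/def2-SVP in the gas phase and every barrier as measured from the separated molecules.

Start with the shifts. Going from B3LYP-D3(BJ)/def2-SVP to M06-2X/def2-TZVP//B3LYP-D3(BJ)/def2-SVP, in electronic energy in the gas phase, raises the barrier, counted from the separated molecules, by 5.3 kcal/mol. In the second single point, going from B3LYP-D3(BJ)/def2-SVP to PBE0-D3(BJ)/def2-TZVP//B3LYP-D3(BJ)/def2-SVP, in electronic energy in the gas phase, raises the barrier, counted from the separated molecules, by 2.0 kcal/mol.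

Now the barriers themselves, beginning at the geometry's own level. The climb to the saddle point comes out as a 15.6 kcal/mol barrier above the separated molecules, in electronic energy at B3LYP-D3(BJ)/def2-SVP in the gas phase. The first single point brings a 20.9 kcal/mol barrier above the separated molecules, in electronic energy at M06-2X/def2-TZVP//B3LYP-D3(BJ)/def2-SVP in the gas phase. The second brings a 17.6 kcal/mol barrier above the separated molecules, in electronic energy at PBE0-D3(BJ)/def2-TZVP//B3LYP-D3(BJ)/def2-SVP in the gas phase.

And the reaction energy, level by level in the same order? The step to the ring comes out with a -39.2 kcal/mol reaction energy between the separate, relaxed molecules of the two sides, in electronic energy at B3LYP-D3(BJ)/def2-SVP in the gas phase. Next comes a -37.5 kcal/mol reaction energy between the separate, relaxed molecules of the two sides, in electronic energy at M06-2X/def2-TZVP//B3LYP-D3(BJ)/def2-SVP in the gas phase. The last entry is a -40.6 kcal/mol reaction energy between the separate, relaxed molecules of the two sides, in electronic energy at PBE0-D3(BJ)/def2-TZVP//B3LYP-D3(BJ)/def2-SVP in the gas phase.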